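The drawn structures come first: `C1([C@@]2([C@@H:2]([CH:4]=[CH:1][C@@]3([C@@H]2[C@@H]([C@@]24CC(=C)[C@](CC[C@@H]34)(C2)O)C(OC)=O)O1)O)C)=O.c12C(=O)[N:6](C(c2cccc1)=O)[O:8]>>C[C@]12[C@H]3[C@H](C(OC)=O)[C@@]45C[C@](CC[C@H]4[C@]3(OC2=O)[CH:1]=[CH:4][C:2]1O)(O)C(C5)=C.[OH:8][N:6]1C(=O)c2ccccc2C1=O`. On the left stands the substrate, a polycyclic lactone that also carries an exocyclic methylene group, a tertiary alcohol and a methyl ester. Its reacting corner is C2, which bears a hydroxyl group and H2 and is joined to C4. C4 is double-bonded to C1. On its other side C2 is joined to a quaternary carbon that carries a methyl group and the lactone carbonyl. The second reactant is the phthalimide oxyl, where N6 sits between the two carbonyl groups of the imide and carries O8. On the right, C2 has lost H2 and O8 carries it. C2-H2 breaks and H2-O8 forms. C2 keeps its hydroxyl group and its link to C4.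

Read left to right, the step is a hydrogen atom transfer to the phthalimide N-oxyl radical.

Two questions come out of the drawing: how high does the barrier lie, and how long are the two bonds to H2 at the transition state?

The forecaster was shown the structures, the bonds that change, the method and what was asked, and no number. The forecaster reasoned that the radical formed at C2 would be stabilised twice: by delocalisation into the alkene and by a lone pair of the hydroxyl oxygen. The forecaster concluded that the C2-H2 bond would be unusually weak. The oxygen radical should prefer an electron-rich hydrogen, and the hydroxyl group on C2 should supply that character. The forecaster thought that the quaternary carbon next to C2 would make the approach of the radical harder. The rigid six-membered ring might also limit overlap of the breaking bond with the alkene. The forecaster judged that lost zero-point energy in the stretching mode would bring the free energy barrier below the electronic one. The step should release energy, so the transition state should be somewhat early. The forecaster expected the C2-H2 bond to be only moderately stretched and the forming H2-O8 bond to be longer.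

Now the calculation. Values are gas-phase free energy (1 atm, 298 K, low modes after Grimme), counted from the complex of the two partners. The neural network potential OrbMol v2 gave both geometries and energies. The potential imitates ωB97M-V with def2-TZVPD. A small network taught on like steps at the potential's target DFT level adjusted the electronic energies and left the geometries unchanged.

For the whole step the calculation returns an energy of reaction of -9.5 kcal/mol, between the path's two minima, where the products remain together as one complex. The transfer of H2 to O8 comes with a 14.6 kcal/mol barrier; the blind guess of 9.0 kcal/mol for the barrier was 5.6 kcal/mol too low. The start is one located arrangement of the partners, in one conformer, which need not be the lowest.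

Next come the bonds around the two reacting centres. Beside the carbon that gives up H2, the optimised structures have C4-C2 measuring 1.51 Å at the path's reactant end, C4-C2 at 1.49 Å at the saddle point and C4-C2 at 1.39 Å at the product end. The alkene next to it shows C1-C4 measuring 1.33 Å at the reactant end, C1-C4 at 1.33 Å in the transition state and C1-C4 at 1.38 Å in the path's last minimum. On the imide side there is N6-O8 at 1.25 Å at the path's reactant end, N6-O8 at 1.32 Å at the saddle and N6-O8 at 1.36 Å at the product end.

That leaves the two bonds to H2 itself. For the bond that breaks, the calculation finds C2-H2 measuring 1.10 Å at the start of the path and C2-H2 at 1.26 Å at the saddle. The forecast of 1.26 Å for C2-H2 was right to the printed digit. The bond that forms has H2-O8 at 0.97 Å at the path's end and H2-O8 at 1.32 Å at the transition state. The guess of 1.30 Å for H2-O8 came out 0.02 Å too short. The drawing leaves out a hydrogen bond from the former H2 to a hydroxyl oxygen (one bond from C2), present at the end. The correction enters the electronic energy only, and the thermal terms are the potential's own.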